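Every ring, every substituent and every bond stays in place across this step, and one drawing serves for start and end alike: `[F:7][c:12]1ncc[cH:4][c:10]1-[c:2]1[c:1]2[cH:9]ccc(NC3CCCC3)n2[n:11][c:3]1-[c:5]1ccc(F)c[cH:6]1`. The fused core pairs a five-membered ring with a six-membered ring around the shared atoms C1 and the nitrogen bonded to N11, and its six-membered ring carries a cyclopentylamino group beside that shared nitrogen. C3 holds a fluorophenyl ring through C5, and C2 holds a fluorinated pyridine ring through C10. The moving part is the C2-C10 bond, which ties the pyridine ring to the core. The motion is a turn about the bond linking two aromatic rings, through the plane. Now look at who meets whom. Next to the axis, C3 bears an aryl ring, C1 belongs to a fused ring, C12 bears a fluorine and C4 bears a hydrogen. Structures and energies come from the neural network potential OrbMol v2.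

The forecast was made blind, from the drawing and the motion alone. The forecaster placed the pyridine ring well out of the core plane, held there by the fluorophenyl group beside it and by F7 meeting H9, with the neighbouring aryl rings sitting roughly edge-to-face. The wider exterior angle at the five-membered ring, the forecaster reasoned, eased the crowding enough to stop the twist short of perpendicular. In the flat form the forecaster pictured H4 pushed against C5 and F7 pointing toward H9, and judged this the less crowded flat arrangement, since the bulkiest group met only a hydrogen and the fluorine met a hydrogen it could weakly attract. The fluorophenyl ring could turn to present its face to H4, the angles could splay outward, and the bond could repay a little as the rings came into line. The forecaster therefore counted the main cost as H4 pressing on the phenyl ring plus a moderate contact between F7 and H9, and committed to a figure on that basis.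

The calculation then carried the pyridine ring through the passage. In the flat form C3 lines up with C4, and C1 with C12. How far does the ring swing on its way? The twist about C2-C10 reads 0° at the saddle, against about 50° in the form it leaves and about 50° in the form it reaches. The guess for the twist at the start, 55°, lay about 5° too wide. Keep in mind what these shapes stand on. The potential aims to copy ωB97M-V/def2-TZVPD. Next come the tight spots. Where C3 passes C4, C5···H4 closes to 2.22 Å in the transition structure, and on the edge where C1 faces C12, the closest contact at the transition state is H9···F7 at 1.97 Å. The torsion C3-C2-C10-C12 is 180° at the transition state. The bond itself and the angle beside it read as follows. At the saddle point C2-C10 is 1.48 Å; it is 1.47 Å in the form it leaves and 1.47 Å in the form it reaches, and the angle C1-C2-C10 is 127° in the form it leaves, 132° at the saddle point and 127° in the form it reaches. A turn about C5-C3 comes with the motion. What does the whole passage cost? Barriers start from the starting minimum, in gas-phase electronic energy. The passage costs a barrier of 9.2 kcal/mol. The path started from a single initial conformer. The guess of 7.0 kcal/mol for the barrier came out 2.2 kcal/mol too low. The end minus the start is 0.1 kcal/mol, too little to call one the lower. Only this passage was computed, not the one that brings C3 past C12.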